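The ring of atoms in which the bonds change is assembled from two molecules: `C[N-:3][N+:1]#[C:2]C(F)(F)F.CC(=O)N[CH:6]=[CH2:4]>>CC(=O)N[C@@H:6]1[C:2](C(F)(F)F)=[N:1][N:3](C)[CH2:4]1`. The step drawn here, read from left to right, is a 1,3-dipolar cycloaddition of a nitrile imine to an alkene. The nitrile imine `C[N-:3][N+:1]#[C:2]C(F)(F)F` contributes an open chain of three reacting atoms, C2, N1 and N3. It is drawn with a triple bond between C2 and N1 and a single bond between N1 and N3. N1 bears a formal positive charge and N3 a formal negative charge, so the molecule as a whole is neutral. A trifluoromethyl group sits on C2 and a methyl group on N3, while N1, the middle atom of the chain, bears no substituent. The alkene `CC(=O)N[CH:6]=[CH2:4]` contributes C6 and C4, joined by a double bond. C4 is a methylene end with two hydrogens. C6 bears one hydrogen and the nitrogen of an acetamide group; that nitrogen carries one hydrogen and the acetyl group, and it is not among the reacting atoms. At the saddle point the five reacting atoms C2, N1, N3, C4 and C6 form a ring. Two bonds form, each joining an end of the chain to an end of the alkene. C2-C6 links the carbon bearing the trifluoromethyl group to the carbon bearing the amide nitrogen. N3-C4 links the methylated nitrogen to the methylene end. C2-N1 drops to a double bond, and C6-C4 drops to a single bond. The product `CC(=O)N[C@@H:6]1[C:2](C(F)(F)F)=[N:1][N:3](C)[CH2:4]1` is a neutral five-membered ring with no formal charges, and its one carbon-nitrogen double bond lies within the ring. C6 is now a stereocentre, bearing the amide nitrogen and one hydrogen, and it is drawn in a single configuration. B3LYP-D3(BJ)/def2-SVP for energies, geometries and harmonic frequencies alike, ideal gases at 298.15 K and 1 atm each; in this class two molecules meet at the saddle point, and barriers count from the separated molecules. A Gibbs free energy of activation adds to the electronic barrier the changes in zero-point energy, thermal enthalpy and, times minus the temperature, entropy. A correction of +15.8 kcal/mol leads from 3.0 kcal/mol in electronic energy to 18.8 kcal/mol in free energy. The entropy term alone comes to +15.4 kcal/mol: at the saddle point two molecules move as one unit, and free motion has turned into vibration. 176 reactions counted for the class: a median correction of +13.2 kcal/mol, four in five between +12.5 kcal/mol and +14.3 kcal/mol; here it lies over that range. Adding 13.2 kcal/mol to the electronic barrier of each of these reactions gave the one in free energy to within 1.1 kcal/mol in at least four cases in five: the margin to keep. 3.0 kcal/mol plus 13.2 kcal/mol makes 16.2 kcal/mol; computed: 18.8 kcal/mol; the gap, 2.6 kcal/mol, lies outside the margin.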